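`C/[CH:5]=[N:9]/[CH:6](C)[CH:2]=O`

The one change between the two structures sits on C5: where `C/[CH:5]=[N:9]/[CH:6](C)[CH:2]=O` has a hydrogen, `C/C(O)=N/C(C)C=O` has a hydroxy group. The methyl groups, the formyl group and the nitrogen are common to both.

What does the step do around that position? The formyl carbon C2 leaves C6 and binds to C5, and the reacting atoms C2, C5, N9 and C6 form a ring of four atoms at the transition state. C2-C5 forms and C6-C2 breaks, while C5-N9 drops to a single bond and C6-N9 rises to a double bond. The hydroxy group therefore stands directly on a reacting atom, one that gains a bond to carbon and gives up its double bond to nitrogen. C6, the atom that loses C2, is bonded to N9 and carries no part of the change.

Some questions are open. How high is the barrier in each member? What happens at the bond forming on C5, and what happens at the bond breaking on C6? Where does each member end?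

The barrier comes before the rest. Unless something else is named, an energy here is an electronic energy at ωB97M-V/def2-TZVP on geometries from B3LYP-D3(BJ)/def2-SVP in the gas phase, and a barrier is counted from the minimum at the reactant end of the path. In the calculation, going from the hydrogen member to the hydroxy member raises the barrier in electronic energy above the minimum at the reactant end of the path at ωB97M-V/def2-TZVP//B3LYP-D3(BJ)/def2-SVP in the gas phase by 3.9 kcal/mol, from 70.7 kcal/mol to 74.6 kcal/mol.

Now the transition state of each member. The hydroxy group stands on C5, and the next bond to ask about is the one forming there. How long is it at each saddle point? C5-C2 at the transition state of the hydroxy member, 2.04 Å, is shorter than C2-C5 at the transition state of the hydrogen member, 2.09 Å.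

How far has that bond come? By bond order is meant the Wiberg bond order in the IAO basis, at B3LYP-D3(BJ)/def2-SVP. On this measure, the share of its change in bond order that C2-C5 has made at the transition state of the hydrogen member, 40%, and the share of its change in bond order that C5-C2 has made at the transition state of the hydroxy member, 40%, are about the same.

Then the breaking bond, on the atom that lacks the hydroxy group. What is its length in each member? C6-C2 at the transition state of the hydrogen member, 2.09 Å, and that bond at the transition state of the hydroxy member, 2.07 Å, are about the same. And what share of its change has it made? The computed answer is that the share of its change in bond order that C6-C2 has made at the transition state of the hydrogen member, 61%, and that at the transition state of the hydroxy member, 58%, are about the same.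

How do the two bonds stand within each member? C2-C5 at the transition state of the hydrogen member, 2.09 Å, and C6-C2, 2.09 Å, are about the same. C5-C2 at the transition state of the hydroxy member, 2.04 Å, and C6-C2, 2.07 Å, are about the same. By bond order, C6-C2 is further along than C2-C5 at the transition state of the hydrogen member.

Where on the path do these saddle points stand? In the calculation, the transition state is central in both members.

Where does the step end? The optimised end points give this comparison: the reaction energy in electronic energy between the minima at the two ends of the path at ωB97M-V/def2-TZVP//B3LYP-D3(BJ)/def2-SVP in the gas phase for the hydroxy member, 10.5 kcal/mol, is higher than that for the hydrogen member, 1.3 kcal/mol.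

One more pair of barriers remains to be read. The first of them is a barrier for the hydrogen member of 66.4 kcal/mol in electronic energy above the minimum at the reactant end of the path at B3LYP-D3(BJ)/def2-SVP in the gas phase. The second is a barrier for the hydroxy member of 72.5 kcal/mol in electronic energy above the minimum at the reactant end of the path at B3LYP-D3(BJ)/def2-SVP in the gas phase.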